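`CC(C)/[CH:2]=[S+:7]/[O-:9].C[C:1](C)=[CH:3]C(F)(F)F`

Five atoms make up the ring in which the bonds change: C2, S7 and O9 from one partner, C1 and C3 from the other. The whole step is drawn as `CC(C)/[CH:2]=[S+:7]/[O-:9].C[C:1](C)=[CH:3]C(F)(F)F>>CC(C)[C@H:2]1[S:7][O:9][C:1](C)(C)[C@@H:3]1C(F)(F)F`. As drawn, from left to right, this step is a 1,3-dipolar cycloaddition of a sulfine (a thiocarbonyl oxide) to an alkene. The transition state in question is the exo one.

In the sulfine, C2 carries an isopropyl group and one hydrogen and is doubly bonded to S7, which holds a formal positive charge. S7 is joined to O9, which holds a formal negative charge. C2 and O9 are thus the two ends of a unit of three atoms with S7 in the middle. In the alkene, C1 carries two methyl groups and is doubly bonded to C3, which carries the trifluoromethyl group and one hydrogen. Two bonds form: C2-C3 closes between the carbons that bear the isopropyl and trifluoromethyl groups, and O9-C1 closes between the oxygen and the carbon with the two methyl groups. C2-S7 drops to a single bond, and C3-C1 drops to a single bond. The product is a five-membered ring that reads C2, S7, O9, C1, C3 in sequence, and the formal charges are gone. Each carbon keeps its groups: the isopropyl group stays on C2, the trifluoromethyl group on C3, the two methyl groups on C1.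

Where on the path does the transition state lie? What follows is electronic energy at B3LYP-D3(BJ)/def2-SVP in the gas phase wherever nothing else is named, with each barrier counted from the complex of the two partners. By bond order is meant the Wiberg bond order in the IAO basis, by charge the IAO charge. The transition state comes at 48% of the stretch of the path in which the bonds change. Judged by how far the bond changes have come, the transition state is early. The atoms to look at there are the two pairs that bond across the ring, C2 with C3 and O9 with C1. 48% into the stretch of the path in which the bonds change, the electronic energy at B3LYP-D3(BJ)/def2-SVP in the gas phase stands at 15.1 kcal/mol above the complex of the two partners; C2-C3 is 2.28 Å long (bond order 0.36), O9-C1 is 2.17 Å long (0.29).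

How high is that saddle point? The calculation puts the climb at a barrier of 15.1 kcal/mol in electronic energy above the complex of the two partners at B3LYP-D3(BJ)/def2-SVP in the gas phase. Right beside it stands a barrier of 22.1 kcal/mol in electronic energy above the complex of the two partners at ωB97M-V/def2-TZVP//B3LYP-D3(BJ)/def2-SVP in the gas phase.

Do the two new bonds change one after the other, or in the same stretch of the path? Along the path C2-C3 and O9-C1 change together. At the transition state, C2-C3 and O9-C1 are about equally far along. Each of the two can also be placed on the stretch by itself. C2-C3 is half changed at 56% of the stretch of the path in which the bonds change, and O9-C1 is half changed at 61% of that stretch. As for the profile, the path runs in one stage.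

What do the two pairs of atoms look like in the last part of the stretch? The same two distances are the ones to read there, now with the ring atoms at their closest on this account. 97% into the stretch of the path in which the bonds change, the electronic energy at B3LYP-D3(BJ)/def2-SVP in the gas phase stands at 20.4 kcal/mol below the complex of the two partners; C2-C3 is 1.71 Å long (bond order 0.93), O9-C1 is 1.57 Å long (0.85). At 97% of that stretch the path is not yet at its end: the energy there lies 14.0 kcal/mol above the minimum at the product end of the path. For the step as a whole the calculation finds a reaction energy in electronic energy between the minima at the two ends of the path at B3LYP-D3(BJ)/def2-SVP in the gas phase that comes to -34.4 kcal/mol. The def2-SVP basis is too small for the bonds of oxidised sulfur. With the geometries unchanged, a better level, ωB97M-V/def2-TZVP, gives this step a reaction energy of -30.4 kcal/mol.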